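`[CH2:6]=[N+:7]=[N-:4].COC[C:8]#[C:5]C`

The question is which quantity, in a series of four reactions that differ in one group, changes from member to member along with the barrier.

The position that varies is C6, and the groups tried there are hydrogen, methyl, methoxycarbonyl and acetyl. The partner stays the same throughout, the alkyne `CC#CCOC`. The hydrogen member, with its reacting atoms labelled, is drawn as `[CH2:6]=[N+:7]=[N-:4].COC[C:8]#[C:5]C>>COC[C:8]1=[C:5](C)[N:4]=[N:7][CH2:6]1`. The other three start from `CC=[N+]=[N-]`, `COC(=O)C=[N+]=[N-]` and `CC(=O)C=[N+]=[N-]`, and the labels carry over atom for atom.

What do all four share? Read from the drawings, C6 of the diazo compound binds C8 of the alkyne and the terminal nitrogen N4 binds C5, so two bonds form: C6-C8 and N4-C5. C6-N7 drops to a single bond, and C8-C5, a triple bond as drawn, drops to a double bond. The product holds a ring of five atoms, made up of C6, N7, N4, C5 and C8. At the transition state, too, the reacting atoms form a ring of five atoms.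

What differs sits on C6 alone, the carbon that takes up the new bond to C8. The varied group stands directly on that reacting atom, and N7 lies between C6 and N4. The alkyne side is untouched in every member: C8 bears a methoxymethyl group and C5 bears a methyl group. As drawn, the four fall into two groups. In the hydrogen and methyl members, C6 bears only hydrogen atoms or a plain methyl carbon. In the methoxycarbonyl and acetyl members, C6 bears a carbon that is double-bonded to oxygen. In the product of the hydrogen member C6 carries two hydrogen atoms, and in the other three products it carries one hydrogen atom and is a stereocentre.

How high are the barriers? Here the level is ωB97M-V/def2-TZVP//B3LYP-D3(BJ)/def2-SVP in the gas phase, energies are told in electronic energy and a barrier is measured from the separated molecules, save where something else is named. Begin with the hydrogen and methyl members: the barrier in electronic energy above the separated molecules at ωB97M-V/def2-TZVP//B3LYP-D3(BJ)/def2-SVP in the gas phase for the methyl member, 13.4 kcal/mol, is lower than that for the hydrogen member, 16.4 kcal/mol. Turning to the acetyl group, the calculation gives a barrier of 18.8 kcal/mol in electronic energy above the separated molecules at ωB97M-V/def2-TZVP//B3LYP-D3(BJ)/def2-SVP in the gas phase for the acetyl member. The methoxycarbonyl group on C6 brings a barrier of 19.8 kcal/mol in electronic energy above the separated molecules at ωB97M-V/def2-TZVP//B3LYP-D3(BJ)/def2-SVP in the gas phase for the methoxycarbonyl member. Over all four groups the values cover a range of 6.4 kcal/mol between the lowest and the highest value of the barrier in electronic energy above the separated molecules at ωB97M-V/def2-TZVP//B3LYP-D3(BJ)/def2-SVP in the gas phase in the series.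

Now the energy of the whole step, from the separate molecules to the ring. In rising order of the reaction energy in electronic energy between the separate, relaxed molecules of the two sides at ωB97M-V/def2-TZVP//B3LYP-D3(BJ)/def2-SVP in the gas phase: the methyl member, -59.5 kcal/mol; the hydrogen member, -57.3 kcal/mol; the methoxycarbonyl member, -50.2 kcal/mol, and the acetyl member, -50.1 kcal/mol, about the same.

Does the reaction energy go along with the barrier here?

Among the four members, in every pair that differs in both, the lower barrier in electronic energy above the separated molecules at ωB97M-V/def2-TZVP//B3LYP-D3(BJ)/def2-SVP in the gas phase goes with the lower reaction energy between the separate, relaxed molecules of the two sides.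

The next quantity is a distance at the transition state, the one between the terminal nitrogen and the alkyne carbon. In rising order of the length of N4-C5 at the transition state: the acetyl member, 2.22 Å, and the methoxycarbonyl member, 2.22 Å, about the same; the methyl member, 2.34 Å, and the hydrogen member, 2.37 Å, about the same.

Does the N4-C5 distance go along with the barrier?

Among the four members, in every pair that differs in both, the lower barrier in electronic energy above the separated molecules at ωB97M-V/def2-TZVP//B3LYP-D3(BJ)/def2-SVP in the gas phase goes with the longer N4-C5 distance at the transition state; in one further pair the barrier differs though that distance does not.

The other new bond at the saddle point is C6-C8, the one that touches the varied carbon directly. The optimised structures have C6-C8 at 2.24 Å at the transition state of the hydrogen member and C6-C8 at 2.27 Å at the transition state of the methyl member. For the two remaining groups they have C6-C8 at 2.27 Å at the transition state of the methoxycarbonyl member and C6-C8 at 2.27 Å at the transition state of the acetyl member. In the methoxycarbonyl and acetyl members the transition state is s-trans, with the oxygen of the carbonyl group on C6 on the side of its bond to C6 away from the double bond C6-N7.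

Distances leave open how much of each bond exists at that point, and for that the text turns to bond orders. By bond order is meant the Wiberg bond order in the IAO basis, at B3LYP-D3(BJ)/def2-SVP. How far along the path does the saddle point stand? The transition state is early in all four members. In the calculation, on average the two forming bonds stand at 26% of their change in bond order at the transition state of the hydrogen member, and on average the two forming bonds stand at 25% of their change in bond order at the transition state of the methyl member. For the methoxycarbonyl and acetyl groups, on average the two forming bonds stand at 28% of their change in bond order at the transition state of the methoxycarbonyl member, and on average the two forming bonds stand at 28% of their change in bond order at the transition state of the acetyl member.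

One last quantity remains: how evenly do the two new bonds change within each member? In rising order of the synchronicity at the transition state: the hydrogen member, 0.85, and the methyl member, 0.88, about the same; the methoxycarbonyl member, 0.95, and the acetyl member, 0.96, about the same. For the two groups that place a carbonyl carbon on C6, C6-C8 and N4-C5 are about equally far along at the transition state of the methoxycarbonyl member, and C6-C8 and N4-C5 are about equally far along at the transition state of the acetyl member.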